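Look at what sits on the reacting atoms in this reaction: `CC(C)[C:8](C)=[C:6]=O.CC(C)[CH:7]=[O:2]>>CC(C)[C@:8]1(C)[C:6](=O)[O:2][C@@H:7]1C(C)C`. The step drawn here, read from left to right, is a [2+2] cycloaddition of a ketene with a carbonyl compound to a beta-lactone.

Start on the left with the ketene. What does it carry? Its C8 bears a methyl group and an isopropyl group, and it has no hydrogen. C8 is doubly bonded to C6, and C6 has only one other neighbour, an unlabelled oxygen, joined to it by another double bond. C6 therefore carries no substituent of its own. Now the aldehyde. Its C7 bears one hydrogen and an isopropyl group, and it is doubly bonded to O2. O2 has no other neighbour. You have four reacting atoms in all: C8 and C6 from the ketene, C7 and O2 from the aldehyde.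

Which bonds change? Two bonds form, and each joins the ketene to the aldehyde. C8-C7 forms between the two carbons that hold the isopropyl groups. C6-O2 forms between the central carbon of the ketene and the aldehyde oxygen. C8-C6 drops to a single bond, and C7-O2 drops to a single bond. Does anything leave? No bond breaks, and every atom of both molecules ends up in the one product.

What is new in the product? It has a four-membered ring of C8, C6, O2 and C7, with the unlabelled oxygen still doubly bonded to C6 outside that ring. C8 now bears four carbon neighbours, while C7 bears its hydrogen, its isopropyl group, O2 and C8. C8 and C7 carry no stereo mark in the reactants; in the product both are drawn as stereocentres.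

The geometries come from B3LYP-D3(BJ)/def2-SVP; the barriers, electronic energies in the gas phase, count from the separated molecules. +4.3 kcal/mol: by so much this step's barrier moves from B3LYP-D3(BJ)/def2-SVP, 22.9 kcal/mol, to ωB97M-V/def2-TZVP, 27.2 kcal/mol. Its class, 357 steps computed alike, has a median of +4.8 kcal/mol for that change, with eight of ten from +3.5 kcal/mol to +6.6 kcal/mol: this step lies inside that span. Add the class's median to a barrier at B3LYP-D3(BJ)/def2-SVP: in eight of ten or more of these steps the sum lay within 1.8 kcal/mol of the barrier at ωB97M-V/def2-TZVP; on a next step of the class allow for as much. Tried on this step: 27.7 kcal/mol expected, 27.2 kcal/mol found at ωB97M-V/def2-TZVP: off by 0.5 kcal/mol, inside the allowance.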